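`CS[C@H]1[C@H](C)[C@@H:4]2[CH:5]=[CH:3][C@H:2]1[C:6](=O)[O:8]2`

Student: What happens along the path when this bicyclic compound loses carbon dioxide?

Tutor: Two bonds have to break, C2-C6 and C4-O8, and the drawn step has no new bond between atoms that start apart. Here is the step as drawn: `CS[C@H]1[C@H](C)[C@@H:4]2[CH:5]=[CH:3][C@H:2]1[C:6](=O)[O:8]2>>O=[C:6]=[O:8].CS[C@H]1[C@H](C)[CH:4]=[CH:5][CH:3]=[CH:2]1`. As drawn, from left to right, this step is a retro-Diels-Alder loss of carbon dioxide from the bicyclic adduct of a 2-pyrone and an alkene.

Read the reactant from its labels. It holds a six-membered carbon ring with a methyl group and a methylthio group on neighbouring ring atoms. C6 and O8 form a bridge between C2 and C4: C6 is bonded to C2, O8 is bonded to C4, and C6 also carries the carbonyl oxygen. C3 and C5 make up the other link between C2 and C4, and they are joined by the double bond of the reactant. Cut C2-C6 and C4-O8 and the bridge leaves as carbon dioxide. C6, O8 and the carbonyl oxygen are its three atoms. In the ring that remains, C3-C5 drops to a single bond. C2-C3 rises to a double bond, and C5-C4 rises to a double bond. In the departing unit, O8-C6 rises to a double bond. The drawn product ring then holds the chain C4, C5, C3, C2 with its two double bonds.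

From here on, barriers are counted from the minimum at the reactant end of the path; unless something else is named they are given in electronic energy, in the gas phase, at B3LYP-D3(BJ)/def2-SVP. Likewise, bond orders are Wiberg bond orders in the IAO basis.

Keep your eye on C2-C6 and C4-O8: at 5% of the stretch of the path in which the bonds change the electronic energy at B3LYP-D3(BJ)/def2-SVP in the gas phase is 10.2 kcal/mol above the minimum at the reactant end of the path, with C2-C6 at 1.53 Å (bond order 0.92), C4-O8 at 1.66 Å (0.80).

Where does the transition state lie? The transition state lies at 53% of the stretch of the path in which the bonds change. The step costs a 31.9 kcal/mol barrier in electronic energy above the minimum at the reactant end of the path at B3LYP-D3(BJ)/def2-SVP in the gas phase. Right beside it stands a 39.2 kcal/mol barrier in electronic energy above the minimum at the reactant end of the path at ωB97M-V/def2-TZVP//B3LYP-D3(BJ)/def2-SVP in the gas phase.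

How far have C2-C6 and C4-O8 come on their way at that point? Early or late is judged here by the bond orders: on average the two breaking bonds have come 54% of their way at the transition state (early under 40%, late over 60%), which makes it central; the place on the way, in per cent of the stretch, is a second measure.

And do the two bonds change together or one after the other? Along the path C4-O8 changes before C2-C6. Bond by bond, C4-O8 is half changed at 39% of the stretch of the path in which the bonds change, and C2-C6 is half changed at 61% of that stretch. For the profile, the path runs in one stage.

Now return to C2-C6 and C4-O8 on the other side of the transition state: at 96% of the stretch of the path in which the bonds change the electronic energy at B3LYP-D3(BJ)/def2-SVP in the gas phase is 12.8 kcal/mol above the minimum at the reactant end of the path, with C2-C6 at 2.33 Å (bond order 0.09), C4-O8 at 2.49 Å (0.02).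

The point at 96% of that stretch is not the path's end: its energy stands 20.9 kcal/mol above the minimum at the product end of the path. The calculation gives a -8.1 kcal/mol reaction energy in electronic energy between the minima at the two ends of the path at B3LYP-D3(BJ)/def2-SVP in the gas phase.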